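Begin with what the forecaster had in hand: the structures, the bonds that change and what was asked, and not one number of the calculation. You get the same view:

`C[C@@H](CNC(/[CH:4]=[CH:3]/CCCCC#CC#CC)=O)CC.C1[CH:1]=[CH:9][CH:6]=[CH:2]1.S=C(Nc1cc(C(F)(F)F)cc(c1)C(F)(F)F)NC1CCCCC1>>CC#CC#CCCCC[C@H:3]1[C@@H:4]([C@@H:2]2[CH:6]=[CH:9][C@H:1]1C2)C(=O)NC[C@@H](CC)C.FC(c1cc(cc(c1)NC(NC1CCCCC1)=S)C(F)(F)F)(F)F`

Read left to right, the step is a Diels-Alder reaction of an unsaturated carbonyl compound with a thiourea or squaramide beside it.

Read the labels before anything else. C3 and C4 are the two alkene carbons of the substrate. C4 carries the amide carbonyl, and C3 carries the chain with the diyne. C1 and C2 are the end carbons of the cyclopentadiene, and C9 and C6 are its inner ones. Two bonds form, C3-C1 and C4-C2. C3-C4, C1-C9 and C6-C2 become single, and C9-C6 becomes double. The aryl cyclohexyl thiourea stands unchanged on both sides of the arrow.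

What would you make of this from the drawing alone? The forecaster thought that the two nitrogen-bound hydrogens of the thiourea should bind the amide carbonyl oxygen. It reasoned that the aryl ring with its two trifluoromethyl groups would make them stronger donors. It thought this binding would lower the acceptor orbital of the alkene and polarise it further. The forecaster reasoned that nitrogen donation would compete with the carbonyl's pull, and that the amide would be a fairly weak activating group. It expected a sluggish dienophile without help, and it expected the thiourea to recover part of the cost. The forecaster reasoned that the attraction of the partners for one another should do nothing for the barrier. The forecaster concluded with one figure for that barrier.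

And the two new bonds? The forecaster reasoned that the acceptor orbital should have its largest coefficient at the beta carbon C3. It expected developing negative charge to flow towards the carbonyl at C4. The forecaster concluded that C3-C1 should be the shorter bond at the saddle point and that C4-C2 should be the longer one.

Now to the calculation. Gas-phase electronic energy is meant, counted from the minimum on the reactant side; in that minimum the molecules form one complex. The origin of energies and structures is the neural network potential OrbMol v2. The potential aims to copy ωB97M-V with def2-TZVPD. A small network taught on related steps at the potential's target DFT level corrected geometries and energies alike.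

How high is the climb? The calculation shows a 19.3 kcal/mol barrier. The blind forecast of 19.0 kcal/mol for the barrier came out 0.3 kcal/mol too low. For the whole step, you have a -22.0 kcal/mol reaction energy, from start to end of the path, the products lying together as one complex. The barrier starts from a single arrangement and conformer of the partners, and a lower one is not ruled out.

The Wiberg bond orders were taken from GFN2-xTB. How far have the bonds changed at the saddle point? The two new bonds show a bond order of 0.41 for C3-C1 in the transition structure and a bond order of 0.27 for C4-C2. The alkene bond shows a bond order of 1.43 for C3-C4. In the cyclopentadiene you read a bond order of 1.42 for C1-C9, a bond order of 1.41 for C9-C6 and a bond order of 1.48 for C6-C2.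

For scale, take the two new bonds in the product, with C3-C1 of length 1.56 Å at the path's product end and C4-C2 measuring 1.57 Å in the path's last minimum.

Now the saddle point again. The optimised structure has a C3-C1 separation of 2.09 Å at the saddle. The guess of 2.12 Å for C3-C1 proved 0.03 Å too long. Its companion comes with C4-C2 of length 2.30 Å in the transition state. The guess of 2.40 Å for C4-C2 ended up 0.10 Å too long. A hydrogen bond that is not drawn joins a hydrogen on nitrogen of the aryl cyclohexyl thiourea to a carbonyl oxygen at all three points. Not drawn is a hydrogen bond at all three points, from another hydrogen on nitrogen of the aryl cyclohexyl thiourea to a carbonyl oxygen. The carbonyl group on the alkene lies under the diene (endo), and the other approach is not told here.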